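B: How much energy does this aryl radical have to pay to close its ring?

A: Take the step as drawn: `c1c2ccccc2c(-n2c(nnc2C)SCC(=O)N(c2c(Cl)cc(c[c:8]2)S(N)(=O)=O)C[CH:6]=[CH2:3])cc1>>c1c(cc(Cl)c2N(C(=O)CSc3n(c(C)nn3)-c3cccc4c3cccc4)C[CH:6][CH2:3][c:8]21)S(=O)(=O)N`.

A: This is a six-membered ring closure by an aryl radical on an allyl group.

B: Which bonds have to change?

A: C8 is the radical carbon of the benzene ring, and C3 is the terminal methylene carbon of the allyl group. C3-C8 is the new bond. C3-C6 turns into a single bond, and in the product C6 carries the radical centre. As drawn, no bond breaks.

B: What sits on or next to the reacting atoms?

A: One ring neighbour of C8 bears the amide nitrogen, and that nitrogen also holds the allyl group through its methylene carbon, which is bonded to C6. The other ring neighbour of C8 bears a hydrogen. The chlorine and the sulfonamide group both stand meta to C8.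

B: How far apart are C3 and C8 at the transition state, and what does C3-C6 look like there?

A: The optimised structure has C3-C8 of length 2.37 Å at the saddle point and a C3-C6 distance of 1.34 Å at the saddle.

B: And what do the two sides of the step give for comparison?

A: The double bond gives C3-C6 measuring 1.32 Å at the reactant end of the path. The new ring gives C3-C8 of length 1.51 Å at the product end and a C3-C6 distance of 1.49 Å at the product end.

B: Now the energy. How high is the climb?

A: For the energies, gas-phase electronic energy is meant, counted from the reactant-side minimum. The origin of the coordinates and energies is OrbMol v2, which is a neural network potential. The calculation gives this ring closure a barrier of 2.5 kcal/mol. The barrier belongs to a single starting conformer.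

B: And the balance between the two sides?

A: The step comes out with a reaction energy of -40.8 kcal/mol, between the two end minima. The potential imitates ωB97M-V with def2-TZVPD.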